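`[H]/[N:6]=[C:2](\C)[C:4](=[CH2:8])/[CH:1]=[CH:7]\N=C`

For later me: N6 carries one hydrogen and is doubly bonded to C2, C2 carries a methyl group, C4 beside it carries the methylene end C8, C1 and C7 share a carbon-carbon double bond and bear one hydrogen each, and C7 also carries a nitrogen that is doubly bonded to a methylene carbon: `[H]/[N:6]=[C:2](\C)[C:4](=[CH2:8])/[CH:1]=[CH:7]\N=C>>C=N[C@@H:7]1[NH+:6]=[C:2](C)[C:4](=[CH2:8])[CH-:1]1`.

The bonds that change in this step: a carbon-nitrogen bond forms and a carbon-carbon double bond becomes a single bond; the members of its class, steps that start from one molecule, drawn from a public data set and recomputed here, share this pattern. For the class it counts which bonds change and which of them share an atom, nothing else in the molecule; no member has more than 10 non-hydrogen atoms.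

The reactant is one open chain with no ring and no formal charge, its backbone running N6, C2, C4, C1, C7. N6 and C7 are the two ends of that backbone, and they are the atoms that join. C7-N6 forms, and the new bond closes the backbone on itself. C7-C1 drops to a single bond in the same step. The product is a five-membered ring. N6 in it bears a hydrogen and a formal positive charge, with bonds to C2 and C7. C1 bears a hydrogen and a formal negative charge. C7 is now a stereocentre, drawn with one defined configuration, bearing a hydrogen and the nitrogen of the outer carbon-nitrogen double bond.

In this class one molecule passes through the saddle point; level, geometries and harmonic frequencies: B3LYP-D3(BJ)/def2-SVP, gas phase; both barriers count from the minimum at the reactant end of the path. At absolute zero the vibrations still hold energy, the zero-point energy; its change up to the saddle point corrects the electronic barrier. A correction of -1.1 kcal/mol leads from this step's barrier of 40.2 kcal/mol in electronic energy to 39.1 kcal/mol with zero-point energy. Four in five of 77 counted steps of the class show a correction from -2.7 kcal/mol to -1.3 kcal/mol, median -2.0 kcal/mol; this step's correction lies over that range. On a further step of the class take 2.0 kcal/mol off the electronic barrier and keep a margin of 0.7 kcal/mol: that held in at least four of five counted steps. Here: 38.2 kcal/mol with the median correction, 39.1 kcal/mol by the calculation: 0.9 kcal/mol apart, outside the margin.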